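What has to be known before anything is said about this step? The structures come first: `CO[C:1]1=[N:4][C@H:5](c2cc(F)cc(F)c2)[CH2:9]1>>CO[C:1](/[N:4]=[CH:5]/c1cc(F)cc(F)c1)=[CH2:9]`. C1 carries a methoxy group and stands in a double bond to N4. C5 carries one hydrogen and an aryl ring with two fluorine atoms. C9 is a methylene group joined to both C1 and C5. The reactant contains a four-membered ring, and the product contains none. Reading across the arrow, C9-C5 breaks, C9-C1 rises to a double bond, N4-C5 rises to a double bond, and C1-N4 drops to a single bond. The step drawn here, read from left to right, is a four-electron ring opening of a 1-azetine.

The drawing gives no height. How high is the saddle point between these two structures? And when somebody says "the barrier", which energy is meant? A figure tells nothing until its convention is fixed. Here, energies are given in electronic energy at ωB97M-V/def2-TZVP//B3LYP-D3(BJ)/def2-SVP in the gas phase, unless something else is named, and a barrier is counted from the reactant at its lowest located minimum.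

On that footing, the calculation finds a barrier in electronic energy above the reactant at its lowest located minimum at ωB97M-V/def2-TZVP//B3LYP-D3(BJ)/def2-SVP in the gas phase that comes to 34.9 kcal/mol. Is that the figure to quote, though? The electronic energy leaves the vibrations out, so what happens once zero-point energy is counted? The step then has a barrier in electronic energy with zero-point energy above the reactant at its lowest located minimum at ωB97M-V/def2-TZVP//B3LYP-D3(BJ)/def2-SVP in the gas phase that comes to 33.1 kcal/mol. Going from electronic energy to electronic energy with zero-point energy at B3LYP-D3(BJ)/def2-SVP in the gas phase lowers the barrier, counted from the reactant at its lowest located minimum, by 1.8 kcal/mol.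

What about enthalpy? For this kind of energy the step shows a barrier in enthalpy above the reactant at its lowest located minimum at ωB97M-V/def2-TZVP//B3LYP-D3(BJ)/def2-SVP in the gas phase that comes to 33.0 kcal/mol. Going from electronic energy to enthalpy at B3LYP-D3(BJ)/def2-SVP in the gas phase lowers the barrier, counted from the reactant at its lowest located minimum, by 1.8 kcal/mol.

Free energy is the next kind to test, and the harmonic treatment comes first. It brings a barrier in free energy (harmonic, 1 atm) above the reactant at its lowest located minimum at ωB97M-V/def2-TZVP//B3LYP-D3(BJ)/def2-SVP in the gas phase that comes to 33.5 kcal/mol. Going from electronic energy to free energy (harmonic, 1 atm) at B3LYP-D3(BJ)/def2-SVP in the gas phase lowers the barrier, counted from the reactant at its lowest located minimum, by 1.4 kcal/mol.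

How much hangs on the treatment of the low modes? Here the calculation arrives at a barrier in free energy (low modes after Grimme, 1 atm) above the reactant at its lowest located minimum at ωB97M-V/def2-TZVP//B3LYP-D3(BJ)/def2-SVP in the gas phase that comes to 33.2 kcal/mol. Going from electronic energy to free energy (low modes after Grimme, 1 atm) at B3LYP-D3(BJ)/def2-SVP in the gas phase lowers the barrier, counted from the reactant at its lowest located minimum, by 1.6 kcal/mol.

One choice remains open. A standard state is the fixed pressure or concentration of each species to which a free energy is referred. What does the other standard state do to this one molecule? The harmonic treatment now has a barrier in free energy (harmonic, 1 M) above the reactant at its lowest located minimum at ωB97M-V/def2-TZVP//B3LYP-D3(BJ)/def2-SVP in the gas phase that comes to 33.5 kcal/mol. The low-mode treatment has a barrier in free energy (low modes after Grimme, 1 M) above the reactant at its lowest located minimum at ωB97M-V/def2-TZVP//B3LYP-D3(BJ)/def2-SVP in the gas phase that comes to 33.2 kcal/mol.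

Where does the step lead? The path ends with a reaction energy of -0.6 kcal/mol in electronic energy between the minima at the two ends of the path at B3LYP-D3(BJ)/def2-SVP in the gas phase. The same path has a reaction energy of 6.0 kcal/mol in electronic energy between the minima at the two ends of the path at ωB97M-V/def2-TZVP//B3LYP-D3(BJ)/def2-SVP in the gas phase.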